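Notes to self on the pyridone ring contraction. The forecaster could see the two drawn structures, the list of bonds that change, and the level and medium. It could see no energy, no length and no bond order.

The reaction is `C[n:7]1cc[c:1](N)[cH:9][c:5]1=[O:8]>>C[N:7]1C=C[C:1]1(N)[CH:9]=[C:5]=[O:8]`. In the reactant `C[n:7]1cc[c:1](N)[cH:9][c:5]1=[O:8]`, N7 carries a methyl group and sits in a six-membered ring, bonded to the carbonyl carbon C5. C1 bears the amino group, and C9 links C1 to C5. In the product `C[N:7]1C=C[C:1]1(N)[CH:9]=[C:5]=[O:8]`, N7 sits in a four-membered ring and a ketene hangs off C1. On the drawing, N7-C1 forms and N7-C5 breaks. The reacting atoms N7, C5, C9 and C1 make a ring of four atoms at the transition state.

Now the reasoning from structures alone. The forecaster reasoned that the delocalized six-membered ring would be traded for a small ring and a costly ketene. It thought that the amide-like link from N7 to the carbonyl carbon should be hard to stretch. The forecaster argued that the amino group would stabilize the reactant and would make its carbon a poor target for the nitrogen lone pair. It reasoned that a shift of this kind should be orbitally disfavored, which should add to the cost. The barrier was therefore expected to be very high. The forecaster inferred that a step so costly in energy should have a late transition state. It expected the new bond to nitrogen to be substantially made there, and it expected the old one to be well stretched. The forming distance was expected to be a little shorter than the breaking distance.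

Next, what the calculation gives, geometry before energy. The path runs in one stage. The amide-like bond starts with N7-C5 at 1.43 Å at the reactant end of the path. The saddle point shows N7-C1 at 1.83 Å and N7-C5 at 1.71 Å at the transition state. The forecast that the forming distance would be shorter than the breaking distance does not hold. At the far side the calculation gives N7-C1 at 1.56 Å at the product end of the path.

A note on definitions: by bond order is meant the Wiberg bond order in the IAO basis, by charge the IAO charge, at B3LYP-D3(BJ)/def2-SVP. The calculation gives an N7-C1 bond order of 0.52 at the transition state and an N7-C5 bond order of 0.60. As an average over both, the two forming and breaking bonds have made 51% of their change in bond order on average.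

For the energies, the convention: what follows is electronic energy at M06-2X/def2-TZVP on geometries from B3LYP-D3(BJ)/def2-SVP in the gas phase wherever nothing else is named, with each barrier counted from the minimum at the reactant end of the path. The calculation gives a barrier of 89.4 kcal/mol in electronic energy above the minimum at the reactant end of the path at M06-2X/def2-TZVP//B3LYP-D3(BJ)/def2-SVP in the gas phase. For the whole step it gives a reaction energy of 74.5 kcal/mol in electronic energy between the minima at the two ends of the path at M06-2X/def2-TZVP//B3LYP-D3(BJ)/def2-SVP in the gas phase.

Item by item now. On the barrier: the blind forecast of 72.0 kcal/mol for the barrier in electronic energy above the minimum at the reactant end of the path at M06-2X/def2-TZVP//B3LYP-D3(BJ)/def2-SVP in the gas phase came out 17.4 kcal/mol too low. On the place of the saddle point: the blind forecast that the transition state would be late does not hold: the saddle point is central. On the forming bond: the blind forecast of 1.95 Å for N7-C1 at the transition state came out 0.12 Å too long, which counts as a hit. On the breaking bond: the forecast of 2.10 Å for N7-C5 came out 0.39 Å too long.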